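`CO[C:4]1=[CH:5][CH2:7][CH2:1][CH:6]=[C:10]1C.N#C/[CH:9]=[CH:3]/C#N`

Two bonds have to be made, H7-C9 and H1-C3, and two have to be broken, H7-C7 and C1-H1, in `CO[C:4]1=[CH:5][CH2:7][CH2:1][CH:6]=[C:10]1C.N#C/[CH:9]=[CH:3]/C#N>>CO[c:4]1[cH:5][cH:7][cH:1][cH:6][c:10]1C.N#C[CH2:9][CH2:3]C#N`. The step drawn here, read from left to right, is a transfer of two hydrogens from a dihydroarene to an alkene, drawn as one step.

The ring molecule is built of six carbons, which run C4, C5, C7, C1, C6, C10 and back to C4. C4 bears a methoxy group and C10 a methyl group. C4-C5 and C6-C10 are drawn double. C7 and C1 stand next to each other, joined by a single bond, and each holds one of the hydrogens that must leave: H7 on C7, H1 on C1. The second molecule is a chain with C9-C3 drawn double and a cyano group on each of these two carbons. H7 has to end on C9 and H1 on C3. On the right side of the drawing the six ring carbons form a benzene ring, with the methoxy and methyl groups still on C4 and C10, and C9-C3 drops to a single bond between two methylene ends.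

H7 and H1 have to cross from one molecule to the other. Following them takes energies and bond orders. The setting, unless another is named: electronic energy, B3LYP-D3(BJ)/def2-SVP, the gas phase, with a barrier measured from the complex of the two partners. The charges are IAO charges and the bond orders are of Wiberg's kind, in the IAO basis.

Look at H7 with C7 and C9, and at H1 with C1 and C3: at 1% of the stretch of the path in which the bonds change, the electronic energy at B3LYP-D3(BJ)/def2-SVP in the gas phase is 12.8 kcal/mol above the complex of the two partners, with H7-C9 at 2.05 Å (bond order 0.04), H1-C3 at 2.00 Å (0.05), H7-C7 at 1.11 Å (0.89), C1-H1 at 1.11 Å (0.88).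

Where, on the way of H7 from C7 to C9, does the transition state lie? The transition state comes at 49% of the stretch of the path in which the bonds change. Judged by how far the bond changes have come, the transition state is early.

How high does the energy stand with H7 and H1 at that saddle point? For this passage of H7 and H1 the calculation finds a 26.7 kcal/mol barrier above the complex of the two partners, in electronic energy at B3LYP-D3(BJ)/def2-SVP in the gas phase. Beside it, for the same H7 and H1, stands a 35.9 kcal/mol barrier above the complex of the two partners, in electronic energy at ωB97M-V/def2-TZVP//B3LYP-D3(BJ)/def2-SVP in the gas phase.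

Do H7-C9 and H1-C3 form one after the other, and do H7-C7 and C1-H1 break one after the other? Along the path H7-C9 and H1-C3 change together, and along the path H7-C7 and C1-H1 change together.

Is either of the two new bonds, H7-C9 or H1-C3, ahead at the transition state? At the transition state, H7-C9 and H1-C3 are about equally far along. And the two old ones, H7-C7 and C1-H1? At the transition state, H7-C7 and C1-H1 are about equally far along.

Now H7 and H1 again, on their way to C9 and C3: at 74% of the stretch of the path in which the bonds change, the electronic energy at B3LYP-D3(BJ)/def2-SVP in the gas phase is 1.4 kcal/mol below the complex of the two partners, with H7-C9 at 1.12 Å (bond order 0.78), H1-C3 at 1.11 Å (0.79), H7-C7 at 1.69 Å (0.11), C1-H1 at 1.69 Å (0.11). The point at 74% of that stretch is not the path's end: its energy stands 35.6 kcal/mol above the minimum at the product end of the path. The calculation gives a reaction energy that comes to -37.0 kcal/mol between the minima at the two ends of the path, in electronic energy at B3LYP-D3(BJ)/def2-SVP in the gas phase.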